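In `CC(=O)[C:5]#[N+:3][O-:8].O=C/[CH:9]=[CH:1]/c1ccco1>>CC(=O)[C:5]1=[N:3][O:8][C@@H:9](C=O)[C@@H:1]1c1ccco1`, an acetyl group sits on the reacting carbon C5, a formyl group on C9 and a furan ring on C1. The step drawn here, read from left to right, is a 1,3-dipolar cycloaddition of a nitrile oxide to an alkene. In the nitrile oxide `CC(=O)[C:5]#[N+:3][O-:8]`, C5 carries no hydrogen and is triple-bonded to N3, which bears the positive formal charge; N3 is singly bonded to O8, which bears the negative formal charge. In the alkene `O=C/[CH:9]=[CH:1]/c1ccco1`, C1 and C9 are joined by a double bond and each carries one hydrogen. The furan ring is attached to C1 through the ring carbon next to its oxygen. The drawing places the formyl group and the furan ring on opposite sides of the C1-C9 double bond. Two bonds form: C5-C1 and O8-C9. The carbon end of the nitrile oxide thus binds to the carbon bearing the furan ring, and its oxygen end binds to the carbon bearing the formyl group. C1-C9 drops to a single bond, and C5-N3, drawn triple in the nitrile oxide, is drawn double in the product `CC(=O)[C:5]1=[N:3][O:8][C@@H:9](C=O)[C@@H:1]1c1ccco1`. Neither N3 nor O8 bears a formal charge in the product. Its five-membered ring runs through C5, N3, O8, C9 and C1. C9 and C1 are drawn there as stereocentres, each with one hydrogen. Barriers are heights above the separated molecules; the structures are the gas-phase ones throughout, and a solvent model is laid on them in single-point calculations; the level is B3LYP-D3(BJ)/def2-SVP throughout, and the kind of energy is electronic. The barrier of this step is 9.3 kcal/mol in the gas phase, 10.8 kcal/mol in a conductor-like polarizable continuum model of toluene: the change of medium shifts the barrier by +1.5 kcal/mol. In the class as counted, 1,540 steps, the median of the shifts is +0.9 kcal/mol, and +0.5 kcal/mol to +1.5 kcal/mol is the span of eight in ten; this step is one of the counted; it lies at the upper edge of that span. Where a further step of this class comes in, its barrier in the gas phase plus 0.9 kcal/mol stands for the one in the conductor-like model of toluene, plus or minus 0.6 kcal/mol, the farthest that the span runs from its median; the margin is as wide as the shift scatters in the class and says nothing of a model's accuracy; with 0.6 kcal/mol of margin on 0.9 kcal/mol, eight cases of ten share the sign of the shift, while its size runs from +0.5 kcal/mol to +1.5 kcal/mol. Worked through for this step, 9.3 kcal/mol plus 0.9 kcal/mol equals 10.2 kcal/mol; computed in the conductor-like model of toluene, the barrier is 10.8 kcal/mol; the two lie 0.6 kcal/mol apart, inside the margin; without the 0.9 kcal/mol of the rule the gap is 1.5 kcal/mol.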